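Frontier orbitals first, for the step `Brc1ccc([C:8](c2ccc(Br)cc2)=[O+:3][O-:9])cc1.[NH3:2]>>Brc1ccc([C:8](c2ccc(Br)cc2)([O:3][OH:9])[NH2:2])cc1`. Partner A is `[O-:9][O+:3]=[C:8](c1ccc(Br)cc1)c1ccc(Br)cc1`, which bears O3, C8 and O9, and partner B is `[NH3:2]`, which bears N2 and H2. Partner A has the HOMO of partner A at -6.1 eV at B3LYP-D3(BJ)/def2-SVP and the LUMO of partner A at -2.9 eV at B3LYP-D3(BJ)/def2-SVP. Partner B has the HOMO of partner B at -6.9 eV at B3LYP-D3(BJ)/def2-SVP and the LUMO of partner B at 1.4 eV at B3LYP-D3(BJ)/def2-SVP. Which pairing of filled and empty orbital sits closer? The gap from the HOMO of partner A to the LUMO of partner B at B3LYP-D3(BJ)/def2-SVP, 7.5 eV, is larger than the gap from the HOMO of partner B to the LUMO of partner A at B3LYP-D3(BJ)/def2-SVP, 4.0 eV.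

Now the drawing. As drawn, from left to right, this step is an addition of an N-H bond across a carbonyl oxide. C8 carries two bromophenyl rings and a double bond to O3, and O3 carries O9. O3 is drawn with a formal plus charge and O9 with a formal minus charge. Partner B is plain ammonia, with N2 as its nitrogen. Two bonds form, C8-N2 and O9-H2, and one breaks, N2-H2. C8-O3 drops to a single bond. In the product C8 holds N2, O3 and both rings, and the former H2 sits on O9. H2 has to move from N2 to O9, and N2 has to attach to C8 in the same step. How far apart are these atoms at the saddle point? How far has each bond come there? What does it cost to bring the two molecules into that shape?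

The saddle point has 1.99 Å for C8-N2 and 1.67 Å for O9-H2 and 1.07 Å for N2-H2 at the transition state. For comparison, the reactant end of the path has N2-H2 measuring 1.03 Å at the reactant end of the path. The product end has C8-N2 measuring 1.46 Å at the product end of the path and O9-H2 measuring 0.98 Å.

Lengths only tell me so much, so I turn to the bond orders. The charges are IAO charges and the bond orders are of Wiberg's kind, in the IAO basis, at B3LYP-D3(BJ)/def2-SVP. On progress, C8-N2 stands at 41% of its change in bond order at the transition state. O9-H2 stands at 16% of its change in bond order, and N2-H2 stands at 18% of its change in bond order. C8-N2 is further along than O9-H2 at the transition state. What about the two moves of H2? Along the path O9-H2 and N2-H2 change together. Where does the saddle point lie between reactants and product? The three forming and breaking bonds have made 25% of their change in bond order on average at the transition state, and the transition state is early. The path has a single stage.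

What about the charge on the two atoms H2 moves between? N2 carries a charge of -0.72 e on N2 at the reactant end of the path and a charge of -0.55 e on N2 at the transition state. O9 carries a charge of -0.46 e on O9 at the reactant end of the path and a charge of -0.53 e on O9 at the transition state.

Now the energies, what I look at when choosing a route. Energies are given in electronic energy at ωB97M-V/def2-TZVP//B3LYP-D3(BJ)/def2-SVP in the gas phase and a barrier is counted from the separated molecules, unless something else is named. What does it take to bend each partner into shape? The electronic distortion energy of partner B at B3LYP-D3(BJ)/def2-SVP in the gas phase, 3.2 kcal/mol, is smaller than that of partner A, 16.3 kcal/mol. Once bent, the two partners meet with an electronic interaction energy of -22.8 kcal/mol between the two distorted partners at the transition state at B3LYP-D3(BJ)/def2-SVP in the gas phase.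

How high is the barrier? The step has a -2.8 kcal/mol barrier above the separated molecules, in electronic energy at ωB97M-V/def2-TZVP//B3LYP-D3(BJ)/def2-SVP in the gas phase. Beside it stands a 6.5 kcal/mol barrier above the complex of the two partners, in electronic energy at ωB97M-V/def2-TZVP//B3LYP-D3(BJ)/def2-SVP in the gas phase. The separated molecules first bind to a complex that lies 9.3 kcal/mol below them; the saddle point lies above that complex and below the separated molecules: hence the minus sign.

Where does the step end? It finishes with a reaction energy of -44.2 kcal/mol between the separate, relaxed molecules of the two sides, in electronic energy at ωB97M-V/def2-TZVP//B3LYP-D3(BJ)/def2-SVP in the gas phase.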